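Both paths begin with the same two molecules and the same kind of event. One partner is `[CH2:3]=[N+:1]=[N-:9]`, a chain of three atoms, C3, N1 and N9, with C3 as its methylene end. The other is `Clc1ccc(C[C:4]#[CH:8])cc1`, whose triple bond C4-C8 stands at the end of a side chain. C4 carries the methylene group that leads to the chlorinated benzene ring, and C8 carries a hydrogen. In each path the two ends of the chain, C3 and N9, each bond to one carbon of the triple bond. The reacting atoms in both transition states form a ring of five atoms, and C3-N1 drops to a single bond on the way to each product. The triple bond C4-C8 is drawn as a double bond in both products.

Where, then, do the paths part? They part on which end of the chain meets which carbon. The substituted carbon at nitrogen path is `[CH2:3]=[N+:1]=[N-:9].Clc1ccc(C[C:4]#[CH:8])cc1>>Clc1ccc(C[C:4]2=[CH:8][CH2:3][N:1]=[N:9]2)cc1`: C3-C8 forms and N9-C4 forms, and the carbon with the side chain ends up bonded to nitrogen in `Clc1ccc(CC2=CCN=N2)cc1`. The substituted carbon at carbon path is `[CH2:3]=[N+:1]=[N-:9].Clc1ccc(C[C:4]#[CH:8])cc1>>Clc1ccc(C[C:4]2=[CH:8][N:9]=[N:1][CH2:3]2)cc1`: C3-C4 forms and N9-C8 forms, and the carbon with the side chain ends up bonded to the methylene carbon in `Clc1ccc(CC2=CN=NC2)cc1`. Three things are open. How far have the new bonds come at each transition state? What barrier does each path have? Do the two products differ in energy?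

Take the new bonds of each path in turn. By bond order is meant the Wiberg bond order in the IAO basis, at B3LYP-D3(BJ)/def2-SVP. On the one path, C3-C8 has covered 31% of the way to its product bond order at the transition state of the substituted carbon at nitrogen path, and N9-C4 has covered 21% of the way to its product bond order. On the other, C3-C4 has covered 31% of the way to its product bond order at the transition state of the substituted carbon at carbon path, and N9-C8 has covered 23% of the way to its product bond order.

The barriers have a common zero, the two separated starting molecules. For all the energies from here on, the level is ωB97M-V/def2-TZVP//B3LYP-D3(BJ)/def2-SVP in the gas phase, the energies are given in electronic energy and a barrier is counted from the separated molecules, unless something else is named. What does the calculation find for the two paths? The barrier in electronic energy above the separated molecules at ωB97M-V/def2-TZVP//B3LYP-D3(BJ)/def2-SVP in the gas phase on the substituted carbon at nitrogen path, 16.6 kcal/mol, and that on the substituted carbon at carbon path, 16.7 kcal/mol, are about the same.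

Can a verdict be drawn from these two barriers? Set directly against each other, the barrier in electronic energy above the separated molecules at ωB97M-V/def2-TZVP//B3LYP-D3(BJ)/def2-SVP in the gas phase of the substituted carbon at carbon path and that of the substituted carbon at nitrogen path lie 0.1 kcal/mol apart, which counts as about the same. For the verdict itself, the substituted carbon at nitrogen path and the substituted carbon at carbon path lie too close to name a winner.

What, then, can be said of the two transition states as structures? On their place along the reaction coordinate, the transition state is early in both paths. On the progress of the new bonds, the two paths are about the same in the mean share of their change in bond order that the two forming bonds have made and the synchronicity, all at the transition state.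

The products remain. Both hold a ring of five atoms with one carbon-carbon double bond and one nitrogen-nitrogen double bond, and they differ in the order of the ring atoms. How do their energies compare? The reaction energy in electronic energy between the separate, relaxed molecules of the two sides at ωB97M-V/def2-TZVP//B3LYP-D3(BJ)/def2-SVP in the gas phase on the substituted carbon at nitrogen path, -58.7 kcal/mol, is lower than that on the substituted carbon at carbon path, -56.7 kcal/mol.

One last question concerns the method that gave the geometries: what do the two barriers come to there? The barrier in electronic energy above the separated molecules at B3LYP-D3(BJ)/def2-SVP in the gas phase on the substituted carbon at nitrogen path, 13.2 kcal/mol, and that on the substituted carbon at carbon path, 13.3 kcal/mol, are about the same.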